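`CCCO[CH:2]=[O:6]`

I start with the ring. Three atoms make it up: C2, O6 and H2. That is the whole stage for this reaction. The rest of the molecule, the propyl chain and the ester oxygen that holds it, is drawn with the same connections on both sides.

The reactant is `CCCO[CH:2]=[O:6]`. C2 carries H2. C2 is also double bonded to O6. The product is `CCC[O+]=[C-:2][OH:6]`. There the former H2 sits on O6, and C2 carries a formal negative charge next to an ester oxygen with a formal positive charge.

I list the changes. C2-H2 breaks. O6-H2 forms. The bond C2-O6 is drawn double in the reactant and single in the product, so C2-O6 drops to a single bond. The bond from C2 to the ester oxygen rises from single to double in the drawing. One hydrogen moves from one atom to its direct neighbour. That is all.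

Now my questions. How high is the barrier for this shift? Where along the path does the transition state lie? How long are the two bonds to H2 past the top, and how long are they near the product end?

I need conventions before I touch any value. For the energies, barriers are counted from the minimum at the reactant end of the path; unless something else is named they are given in electronic energy, in the gas phase, at B3LYP-D3(BJ)/def2-SVP. For the bonding, by bond order is meant the Wiberg bond order in the IAO basis, by charge the IAO charge.

I take the height of the top. The calculation gives a barrier of 80.6 kcal/mol in electronic energy above the minimum at the reactant end of the path at B3LYP-D3(BJ)/def2-SVP in the gas phase. On the same geometry the calculation also gives a barrier of 78.1 kcal/mol in electronic energy above the minimum at the reactant end of the path at ωB97M-V/def2-TZVP//B3LYP-D3(BJ)/def2-SVP in the gas phase.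

Next, the place of the top. According to the calculation, the transition state comes at 32% of the stretch of the path in which the bonds change. In the calculation's own measure, judged by how far the bond changes have come, the transition state is early. As for the shape of the profile, the path has a single stage.

Now I walk along the path. I keep my eye on H2 and its two partners, C2 and O6. I want a point beyond the transition state, where H2 stands between the two atoms. The calculation finds that 49% into the stretch of the path in which the bonds change, the electronic energy at B3LYP-D3(BJ)/def2-SVP in the gas phase stands at 76.9 kcal/mol above the minimum at the reactant end of the path; O6-H2 is 1.12 Å long (bond order 0.50), C2-H2 is 1.32 Å long (0.34).

How far has each bond come in its own change? For the bond to carbon, C2-H2 is half changed at 38% of the stretch of the path in which the bonds change. For the bond to oxygen, O6-H2 is half changed at 44% of that stretch.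

I move on toward the product end. What I look at there is the same pair of distances. Is the former H2 held by O6 at a normal bond length, and what is left between H2 and C2? I also want the energy at that place, counted from the same zero as the barrier. At the product end the calculation finds that 97% into the stretch of the path in which the bonds change, the electronic energy at B3LYP-D3(BJ)/def2-SVP in the gas phase stands at 53.9 kcal/mol above the minimum at the reactant end of the path; O6-H2 is 0.98 Å long (bond order 0.78), C2-H2 is 1.63 Å long (0.05).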